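What barrier does the step `CC(=O)c1ccc([C@@H:9]([CH:5]=[CH2:4])[S:7][C:3]#[N:2])cc1>>CC(=O)c1ccc(/[CH:9]=[CH:5]/[CH2:4][N:2]=[C:3]=[S:7])cc1` have, and how far does that number differ from level to level?

Two bonds have to change as drawn: N2-C4 forms and S7-C9 breaks. In the reactant, S7 is bonded to C9, the carbon that carries the aromatic ring and the vinyl group, and C3 links S7 to the terminal nitrogen N2. In the product, N2 is bonded to the methylene carbon C4, and C3 stands between N2 and S7. The drawn bonds around these atoms are rewritten in the same step. C3-S7 rises to a double bond, and N2-C3 drops from a triple to a double bond. C9-C5 rises to a double bond, and C5-C4 drops to a single bond. The aromatic ring and its acetyl group are drawn alike on both sides. At the saddle point, the reacting atoms N2, C3, S7, C9, C5 and C4 form a ring of six atoms. The step drawn here, read from left to right, is a [3,3]-sigmatropic rearrangement of an allylic cyanate or thiocyanate to an isocyanate or isothiocyanate.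

The saddle point and the minima on both sides were optimised at B3LYP-D3(BJ)/def2-SVP, and each other level is a single point on those geometries. Two questions are open. What does a change of basis set to B3LYP-D3(BJ)/def2-TZVP do to the barrier, and what does M06-2X/6-311+G(d,p) do to it?

The level is B3LYP-D3(BJ)/def2-SVP in the gas phase and the energies are given in electronic energy, unless something else is named; a barrier is counted from the reactant at its lowest located minimum. Take the change of basis set to begin with: going from B3LYP-D3(BJ)/def2-SVP to B3LYP-D3(BJ)/def2-TZVP//B3LYP-D3(BJ)/def2-SVP, in electronic energy in the gas phase, moves the barrier, counted from the reactant at its lowest located minimum, by 0.9 kcal/mol, which counts as about the same. Now the third level: going from B3LYP-D3(BJ)/def2-SVP to M06-2X/6-311+G(d,p)//B3LYP-D3(BJ)/def2-SVP, in electronic energy in the gas phase, raises the barrier, counted from the reactant at its lowest located minimum, by 9.1 kcal/mol.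

How high, then, is the barrier itself at each of the three? In the calculation, with the saddle point and the minima on both sides kept as optimised at B3LYP-D3(BJ)/def2-SVP, the barrier in electronic energy above the reactant at its lowest located minimum in the gas phase comes to 12.1 kcal/mol at B3LYP-D3(BJ)/def2-SVP, 13.0 kcal/mol at B3LYP-D3(BJ)/def2-TZVP and 21.2 kcal/mol at M06-2X/6-311+G(d,p).

There remain the two ends of the path, the reactant `C=C[C@@H](SC#N)c1ccc(C(C)=O)cc1` and the product `CC(=O)c1ccc(/C=C/CN=C=S)cc1`. The calculation arrives at a reaction energy in electronic energy between the reactant and the product, each at its lowest located minimum at B3LYP-D3(BJ)/def2-SVP in the gas phase that comes to -17.6 kcal/mol. Beside it stands a reaction energy in electronic energy between the reactant and the product, each at its lowest located minimum at B3LYP-D3(BJ)/def2-TZVP//B3LYP-D3(BJ)/def2-SVP in the gas phase that comes to -12.3 kcal/mol. The third entry is a reaction energy in electronic energy between the reactant and the product, each at its lowest located minimum at M06-2X/6-311+G(d,p)//B3LYP-D3(BJ)/def2-SVP in the gas phase that comes to -10.2 kcal/mol.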